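`CO[c:8]1o[cH:6][cH:5][cH:3]1.FC(F)C[CH:2]=[O:1]`

Reading the structures: C8 carries the methoxy group and sits next to the furan ring oxygen, with C3 as its other ring neighbour. C6 is the other carbon on that ring oxygen and bears only hydrogen. On the other molecule, C2 is the aldehyde carbon, double-bonded to O1, and its chain ends in the difluoromethyl group.

The step as drawn: `CO[c:8]1o[cH:6][cH:5][cH:3]1.FC(F)C[CH:2]=[O:1]>>CO[C@@:8]12O[C@@H:6]([CH:5]=[CH:3]1)[C@H:2](CC(F)F)[O:1]2`.

As drawn, from left to right, this step is a hetero-Diels-Alder reaction of a diene with a heterodienophile.

Two bonds form, C6-C2 and C8-O1. C5-C3 rises to a double bond. C6-C5 drops to a single bond, C3-C8 drops to a single bond, and C2-O1 drops to a single bond. The transition state is exo, and its reacting atoms form a ring of six.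

The forecaster reasoned that the methoxy group should raise the donor ability of the furan. It reasoned that the difluoromethyl group should make the carbonyl a better acceptor and that both effects should lower the barrier. The forecaster thought that the furan would surrender its ring stabilisation and the carbonyl its strong double bond. It thought that the new orthoester at C8 would offset that cost and that the reaction would end downhill.

Now the height of the barrier. Unless something else is named, barriers are counted from the separated molecules and given in electronic energy, in the gas phase, at ωB97M-V/def2-TZVP//B3LYP-D3(BJ)/def2-SVP. The calculation gives a barrier of 14.0 kcal/mol above the separated molecules, in electronic energy at ωB97M-V/def2-TZVP//B3LYP-D3(BJ)/def2-SVP in the gas phase. On the height of the climb: the blind forecast of 27.0 kcal/mol for the barrier in electronic energy above the separated molecules at ωB97M-V/def2-TZVP//B3LYP-D3(BJ)/def2-SVP in the gas phase was 13.0 kcal/mol too high.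

That is one number for one saddle point, and the kind of energy can change. Zero-point energy is the vibrational energy a molecule keeps even at absolute zero. Next comes a barrier of 16.0 kcal/mol above the separated molecules, in electronic energy with zero-point energy at ωB97M-V/def2-TZVP//B3LYP-D3(BJ)/def2-SVP in the gas phase. One step on stands a barrier of 15.1 kcal/mol above the separated molecules, in enthalpy at ωB97M-V/def2-TZVP//B3LYP-D3(BJ)/def2-SVP in the gas phase. The same saddle point then shows a barrier of 29.8 kcal/mol above the separated molecules, in free energy (harmonic, 1 atm) at ωB97M-V/def2-TZVP//B3LYP-D3(BJ)/def2-SVP in the gas phase. Changing the treatment of the low modes leaves a barrier of 30.2 kcal/mol above the separated molecules, in free energy (low modes after Grimme, 1 atm) at ωB97M-V/def2-TZVP//B3LYP-D3(BJ)/def2-SVP in the gas phase. The standard state is the last thing to vary, and the harmonic treatment gives a barrier of 27.9 kcal/mol above the separated molecules, in free energy (harmonic, 1 M) at ωB97M-V/def2-TZVP//B3LYP-D3(BJ)/def2-SVP in the gas phase. With the low modes treated as before, I note a barrier of 28.3 kcal/mol above the separated molecules, in free energy (low modes after Grimme, 1 M) at ωB97M-V/def2-TZVP//B3LYP-D3(BJ)/def2-SVP in the gas phase.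

Same geometries, other levels. With the saddle point and the minima on both sides kept as optimised at B3LYP-D3(BJ)/def2-SVP, the barrier in electronic energy above the separated molecules in the gas phase comes to 11.2 kcal/mol at B3LYP-D3(BJ)/def2-SVP, 17.3 kcal/mol at B3LYP/6-31G(d), 13.3 kcal/mol at M06-2X/6-311+G(d,p) and 14.0 kcal/mol at ωB97M-V/def2-TZVP. Now the shift of each against the geometry's own level. With B3LYP-D3(BJ)/def2-SVP as the reference, B3LYP/6-31G(d)//B3LYP-D3(BJ)/def2-SVP gives a barrier, counted from the separated molecules, that is 6.1 kcal/mol higher, in electronic energy in the gas phase. In the same way, with B3LYP-D3(BJ)/def2-SVP as the reference, M06-2X/6-311+G(d,p)//B3LYP-D3(BJ)/def2-SVP gives a barrier, counted from the separated molecules, that is 2.1 kcal/mol higher, in electronic energy in the gas phase.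

Last, where the step leads. The path shows a reaction energy of -3.3 kcal/mol between the minima at the two ends of the path, in electronic energy at ωB97M-V/def2-TZVP//B3LYP-D3(BJ)/def2-SVP in the gas phase. The same path has a reaction energy of 3.5 kcal/mol between the minima at the two ends of the path, in electronic energy at B3LYP-D3(BJ)/def2-SVP in the gas phase. The step also has a reaction energy of -7.9 kcal/mol between the separate, relaxed molecules of the two sides, in electronic energy at ωB97M-V/def2-TZVP//B3LYP-D3(BJ)/def2-SVP in the gas phase. The blind forecast of -6.0 kcal/mol for the reaction energy in electronic energy between the separate, relaxed molecules of the two sides at ωB97M-V/def2-TZVP//B3LYP-D3(BJ)/def2-SVP in the gas phase was 1.9 kcal/mol too high, which counts as a hit.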